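On seeing the two structures, the forecaster pictured a ring closure in which a chain of four atoms of the larger molecule takes up the carbon-oxygen double bond of the smaller one. Let us put the drawing on the board before we follow that thought: `COC(=O)C[C:7](=[O:10])[CH:5]=[C:4]=[O:6].[CH2:1]=[O:9]>>COC(=O)C[C:7]1=[CH:5][C:4](=[O:6])[O:9][CH2:1][O:10]1`. To fix the names, partner A is `COC(=O)C[C:7](=[O:10])[CH:5]=[C:4]=[O:6]`, which bears C4, C5, O6, C7 and O10, and partner B is `[CH2:1]=[O:9]`, which bears C1 and O9. As drawn, O10-C1 forms and C4-O9 forms, and the product carries a six-membered ring with two ring oxygens, with the methyl ester side chain attached at C7.

The forecaster reasoned that the ketene carbon would be strongly electrophilic and that the oxygen of the small molecule would be its nucleophilic counterpart. It therefore expected the contact at the ketene carbon to be the tighter of the two at the saddle point, and it expected the contact between the ketone oxygen and the methylene carbon to be still long. The forecaster thought that the approach could stay close to flat, so that the intrinsic cost of the closure should be small. It also reasoned that bringing two molecules into one should add an entropic charge to the free energy, and its guessed barrier was built from those two parts. Finally, the forecaster argued that a reactive cumulene giving two new single bonds should release much energy, and that the transition state should therefore come early on the path.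

Now we go to the geometry of the saddle point, taking the ketone-oxygen contact to begin with. The optimised structure has O10-C1 at 2.16 Å at the transition state. On this distance, the forecast of 2.30 Å for O10-C1 is 0.14 Å longer than the calculated value and counts as a hit. We move across the ring to the ketene carbon, where we find C4-O9 at 2.12 Å. The forecast of 1.85 Å for C4-O9 is 0.27 Å shorter than the calculated value.

How far have these two contacts come as bonds? We need a convention for that question: by bond order is meant the Wiberg bond order in the IAO basis, by charge the IAO charge, at B3LYP-D3(BJ)/def2-SVP. With it, the bond order of O10-C1 at the transition state, 0.19, and that of C4-O9, 0.19, are about the same. Set against the finished ring, O10-C1 has covered 17% of the way to its product bond order at the transition state, and C4-O9 has covered 19% of the way to its product bond order. The measure of evenness over all the changing bonds is a synchronicity of 0.97 at the transition state. As for where on the path the saddle point sits, the blind forecast that the transition state would be early holds: this is an early transition state.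

What does it cost each molecule to reach that geometry? Before any energy goes on the board we state our convention: what follows is free energy (low modes after Grimme, 1 M) at ωB97M-V/def2-TZVP on geometries from B3LYP-D3(BJ)/def2-SVP in the gas phase wherever nothing else is named, with each barrier counted from the separated molecules. Splitting the saddle point into its two fragments, we see that the 10.5 kcal/mol of electronic energy to distort partner A, the 1.4 kcal/mol of electronic energy to distort partner B and the electronic interaction energy of -13.8 kcal/mol between them add up to the barrier of -1.9 kcal/mol in electronic energy above the separated molecules at B3LYP-D3(BJ)/def2-SVP in the gas phase.

That leaves the height of the barrier in free energy, the quantity we care about at this whiteboard. The calculation arrives at a 15.7 kcal/mol barrier in free energy (low modes after Grimme, 1 M) above the separated molecules at ωB97M-V/def2-TZVP//B3LYP-D3(BJ)/def2-SVP in the gas phase. The blind forecast of 20.0 kcal/mol for the barrier in free energy (low modes after Grimme, 1 M) above the separated molecules at ωB97M-V/def2-TZVP//B3LYP-D3(BJ)/def2-SVP in the gas phase lies 4.3 kcal/mol over the calculated value.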